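`C[C:6]#[N+:7][CH-:5][C:2](C1OCCO1)=[C:3](C)[CH3:1]`

One group on C2 is the whole difference between these two reactions: a 1,3-dioxolan-2-yl group in one member, a phenoxy group in the other. Ahead of any number, what has to be known is which atoms react. With labels, the 1,3-dioxolan-2-yl member runs `C[C:6]#[N+:7][CH-:5][C:2](C1OCCO1)=[C:3](C)[CH3:1]>>C/[CH:6]=[N:7]/[CH:5]=[C:2](/C1OCCO1)[C:3](C)=[CH2:1]`, and the phenoxy member runs `C[C:6]#[N+:7][CH-:5][C:2](Oc1ccccc1)=[C:3](C)[CH3:1]>>C/[CH:6]=[N:7]/[CH:5]=[C:2](/Oc1ccccc1)[C:3](C)=[CH2:1]`. Read each drawing along the chain C1, C3, C2, C5, N7, C6. Hydrogen H1 starts on the methyl carbon C1 and ends on C6, the carbon triple-bonded to the positive N7 in the reactant. H1-C6 forms and H1-C1 breaks.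

Where does the changed group sit? C2 is neither of the atoms that gain or lose a bond to H1. It stands inside the chain, joined to C3, and C3 carries C1. Counted along the chain, C2 is two bonds from C1 and three bonds from C6.

Three questions are open. Does a group in that position touch the barrier at all? Where does the hydrogen stand between C1 and C6 in each transition state? Where does each step end?

The barrier comes up for inspection now, and it needs a convention. The level is ωB97M-V/def2-TZVP//B3LYP-D3(BJ)/def2-SVP in the gas phase, the energies are given in electronic energy and a barrier is counted from the reactant at its lowest located minimum, unless something else is named. For this pair, from the phenoxy member to the 1,3-dioxolan-2-yl member the barrier in electronic energy above the reactant at its lowest located minimum at ωB97M-V/def2-TZVP//B3LYP-D3(BJ)/def2-SVP in the gas phase goes down by 2.3 kcal/mol, from 15.9 kcal/mol to 13.6 kcal/mol.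

A sceptic next asks what the hydrogen is doing at each saddle point. C1 is the reacting carbon two bonds from the group, and the bond to examine is H1-C1, read beside H1-C6. In the dioxolane case, H1-C1 at the transition state of the 1,3-dioxolan-2-yl member, 1.29 Å, is shorter than H1-C6, 1.46 Å. Turning to the phenoxy case, H1-C1 at the transition state of the phenoxy member, 1.29 Å, is shorter than H1-C6, 1.45 Å.

A length is one measure of a bond's progress, and the change in bond order is another. Bond orders are Wiberg bond orders in the IAO basis, at B3LYP-D3(BJ)/def2-SVP. Each member can now be asked which of its two bonds has come further: at the transition state of the 1,3-dioxolan-2-yl member, H1-C1 and H1-C6 are about equally far along, and at the transition state of the phenoxy member, H1-C1 and H1-C6 are about equally far along. As for the place on the path, the transition state is central in both members. Set side by side, the two members are about the same in the H1-C6 distance, the H1-C1 distance, the share of its change in bond order that H1-C6 has made and the share of its change in bond order that H1-C1 has made, all at the transition state.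

That leaves the end of the step. In each product C1 is doubly bonded to C3, C2 to C5 and N7 to C6, and C2-C3 has dropped to a single bond, with the group still on C2. Comparing the two ends of the path, the reaction energy in electronic energy between the reactant and the product, each at its lowest located minimum at ωB97M-V/def2-TZVP//B3LYP-D3(BJ)/def2-SVP in the gas phase for the phenoxy member, -25.8 kcal/mol, is higher than that for the 1,3-dioxolan-2-yl member, -27.4 kcal/mol.

One check remains: how far does the comparison of barriers hang on the method used?

The barrier in electronic energy above the reactant at its lowest located minimum at B3LYP-D3(BJ)/def2-SVP in the gas phase for the 1,3-dioxolan-2-yl member, 9.6 kcal/mol, is lower than that for the phenoxy member, 13.4 kcal/mol.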